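Let us put both starting materials on the board: the amino member `C[C:8](N)([C:2](N)=[CH2:4])[NH2:6]` and the hydrogen member `C[C:8](N)([CH:2]=[CH2:4])[NH2:6]`. C8 is a quaternary carbon with a methyl group and two amino groups, and one of those amino groups is N6. C2 is the alkene carbon joined to C8, and C4 is the methylene end of that double bond. The one change sits on C2: the amino member has an amino group there, the hydrogen member a hydrogen. We write the step for the amino member as `C[C:8](N)([C:2](N)=[CH2:4])[NH2:6]>>C[C:8]1(N)[CH2:4][C:2]1(N)[NH2:6]`. In both members C8-N6 breaks, C2-N6 forms and C8-C4 forms, while C2-C4 drops to a single bond. C8, C2 and C4 end up in a ring of three atoms. The changed position is therefore itself a reacting atom.

The forecaster pictured the pi electrons of C2-C4 flowing toward C8 with C8-N6 loosening. It reasoned that C8 would take on cation-like character. It thought that C2 would turn electron-poor with the pi bond being consumed. An amino group on C2 would donate into that positive character, and it would also make C4 the nucleophilic end of the alkene. The forecaster expected both effects to give the amino member the lower barrier. It judged that lost conjugation at C2 would offset part of this. It reasoned that the amino group left on C8 would already do stabilizing work in both members. The forecaster expected these offsets to limit the gap.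

We turn to the calculation, where barriers are counted from the minimum at the reactant end of the path; unless something else is named they are given in electronic energy, in the gas phase, at ωB97M-V/def2-TZVP//B3LYP-D3(BJ)/def2-SVP. The blind forecast that the amino member would have the lower barrier holds: the barrier in electronic energy above the minimum at the reactant end of the path at ωB97M-V/def2-TZVP//B3LYP-D3(BJ)/def2-SVP in the gas phase for the amino member, 70.2 kcal/mol, is lower than that for the hydrogen member, 75.4 kcal/mol. As for the size of the gap, the blind forecast of 3.0 kcal/mol for the gap by which the amino member would lie below the other, both barriers taken in electronic energy above the minimum at the reactant end of the path at ωB97M-V/def2-TZVP//B3LYP-D3(BJ)/def2-SVP in the gas phase, came out 2.2 kcal/mol too small. In the calculation, the barrier in electronic energy above the minimum at the reactant end of the path at ωB97M-V/def2-TZVP//B3LYP-D3(BJ)/def2-SVP in the gas phase of the amino member lies 5.2 kcal/mol below that of the hydrogen member.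

Now we go to each member's transition state. For what follows, the charges are IAO charges and the bond orders are of Wiberg's kind, in the IAO basis, at B3LYP-D3(BJ)/def2-SVP. We begin at the atom that carries the change, with its new bond to N6, and then set the other two bonds beside it. At the transition state of the amino member, C8-C4 is less advanced than C2-N6, and at the transition state of the amino member, C2-N6 is less advanced than C8-N6. On the hydrogen side of the board, at the transition state of the hydrogen member, N6-C2 is less advanced than C8-N6, and N6-C2 is further along than C8-C4 at the transition state of the hydrogen member.

Where does each saddle point lie on its path? The transition state is central in both members. The two members are about the same in the mean share of their change in bond order that the three forming and breaking bonds have made, the charge on C8 and the charge on N6, all at the transition state. As for how evenly the bonds change, the synchronicity at the transition state of the hydrogen member, 0.61, is larger than that at the transition state of the amino member, 0.55. The far end of the path comes next: the reaction energy in electronic energy between the minima at the two ends of the path at ωB97M-V/def2-TZVP//B3LYP-D3(BJ)/def2-SVP in the gas phase for the hydrogen member, 8.0 kcal/mol, is lower than that for the amino member, 10.5 kcal/mol.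

Now we read the charges at the two ends of the old double bond. For the atom that carries the change, the charge on C2 at the transition state of the hydrogen member, -0.01 e, is more negative than that at the transition state of the amino member, 0.21 e. At the methylene end, the charge on C4 at the transition state of the amino member, -0.63 e, is more negative than that at the transition state of the hydrogen member, -0.57 e.

Does the charge on C4 at the transition state go along with the barrier?

In this pair the lower barrier in electronic energy above the minimum at the reactant end of the path at ωB97M-V/def2-TZVP//B3LYP-D3(BJ)/def2-SVP in the gas phase goes with the more negative charge on C4 at the transition state.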